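How does `C/C=[S+]/[O-]` add across the triple bond of `CC#CBr`, and which alkyne carbon ends up next to which atom?

Look at the ring of five atoms in which the bonds change. Three of its atoms come from `C/[CH:9]=[S+:4]/[O-:5]`: C9, which carries a methyl group and one hydrogen, then S4, then O5, with the formal positive charge on S4 and the formal negative charge on O5. The other two come from `C[C:6]#[C:7]Br`: C6, which carries a methyl group, and C7, which carries the bromine. The three-atom unit has two ends, C9 and O5, and the triple bond has two carbons, C6 and C7. Each end must find a carbon, so there are two ways to join them, and that is the fork.

On the bromo-bearing carbon at oxygen path, C9-C6 and O5-C7 are the new bonds, and the product is `C[C:6]1=[C:7](Br)[O:5][S:4][C@@H:9]1C`. On the bromo-bearing carbon at carbon path, C9-C7 and O5-C6 are the new bonds, and the product is `C[C:6]1=[C:7](Br)[C@H:9](C)[S:4][O:5]1`. Both products are five-membered rings in which S4 is bonded to O5 and to C9. On either path C9-S4 drops to a single bond and C6-C7 drops to a double bond. The bromine stays on C7 and the methyl group stays on C6; what differs is the neighbour of each carbon.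

Three questions are open. How far has each path come at its transition state? How high is each barrier? And what distinguishes the two transition states?

Take the progress of the bonds. For the terms used from here on, by bond order is meant the Wiberg bond order in the IAO basis, by charge the IAO charge, at B3LYP-D3(BJ)/def2-SVP. How far along are the two saddle points? The transition state is early in both paths. Within the bromo-bearing carbon at oxygen path, the two new bonds can be set against each other: which has come further? C9-C6 and O5-C7 are about equally far along at the transition state of the bromo-bearing carbon at oxygen path.

Now the heights of the two saddle points. The level is ωB97M-V/def2-TZVP//B3LYP-D3(BJ)/def2-SVP in the gas phase and the energies are given in electronic energy, unless something else is named; a barrier is counted from the separated molecules. Both paths start from the same pair of molecules. From the bromo-bearing carbon at carbon path to the bromo-bearing carbon at oxygen path the barrier in electronic energy above the separated molecules at ωB97M-V/def2-TZVP//B3LYP-D3(BJ)/def2-SVP in the gas phase goes up by 4.1 kcal/mol, from 19.8 kcal/mol to 23.9 kcal/mol. In the comparison of the two, the bromo-bearing carbon at carbon path is favoured over the bromo-bearing carbon at oxygen path, of the paths computed.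

What, then, distinguishes the transition states? Begin with what they share: the two paths are about the same in the mean share of their change in bond order that the two forming bonds have made, the charge on C9 and the synchronicity, all at the transition state. The alkyne carbons trade places between the paths, with C6 bonding to C9 in one ring and C7 bonding to C9 in the other. Which charges do O5, C6 and C7 carry there? One saddle point has -0.69 e on O5 at the transition state of the bromo-bearing carbon at oxygen path, -0.09 e on C6 and -0.12 e on C7. The rival saddle point carries -0.71 e on O5 at the transition state of the bromo-bearing carbon at carbon path, -0.25 e on C7 and 0.06 e on C6.

The two products are different molecules, with the bromine on the carbon bonded to O5 in one and on the carbon bonded to C9 in the other. How do they compare with the starting pair? The reaction energy in electronic energy between the separate, relaxed molecules of the two sides at ωB97M-V/def2-TZVP//B3LYP-D3(BJ)/def2-SVP in the gas phase on the bromo-bearing carbon at oxygen path, -54.3 kcal/mol, is higher than that on the bromo-bearing carbon at carbon path, -58.2 kcal/mol. A second pair of barriers stands beside the first: the barrier in electronic energy above the separated molecules at B3LYP-D3(BJ)/def2-SVP in the gas phase on the bromo-bearing carbon at oxygen path, 14.2 kcal/mol, is higher than that on the bromo-bearing carbon at carbon path, 9.7 kcal/mol.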